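Here is today's step, drawn out for you: `O=C(C(F)(F)F)[CH:2]=[CH2:5].C[C:4](=[O:6])[O:3][OH:8]>>O=C(C(F)(F)F)[C@H:2]1[CH2:5][O:8]1.C[C:4]([OH:6])=[O:3]`. As drawn, from left to right, this step is an epoxidation of an alkene by a peracid (the Prilezhaev reaction).

The first thing the forecaster thought on seeing these structures was that O8 of the peracid would be electrophilic and would want a double bond rich in electrons. What would it make of this alkene? The forecaster reasoned that a carbonyl drained further by a trifluoromethyl group would leave C2 and C5 poor donors. It concluded that the barrier should sit well above that of a simple alkene. A weak donor should also shift the transition state somewhat toward product, with shorter forming carbon-oxygen bonds and a longer oxygen-oxygen bond than for a simple alkene. The forecaster reasoned that C5-O8 should be the shorter of the two forming bonds, on the mistaken premise that C2 would be drained harder by the adjacent carbonyl; in an enone it is the far carbon, here C5, that conjugation drains more. The forecaster pictured O8-O3 stretched clearly beyond its equilibrium length and still short of broken. It judged the transition state central overall.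

Now read the drawing with me. Three bonds form: C5-O8, C2-O8 and H8-O6. Two bonds break: O8-H8 and O8-O3. The first product on the right carries a three-membered ring with one oxygen in it.

Turn now to the calculation. Partner A is `[CH2:5]=[CH:2]C(=O)C(F)(F)F`, which bears C2 and C5, and partner B is `C[C:4](=[O:6])[O:3][OH:8]`, which bears O3, C4, O6, O8 and H8. How high is the climb? You need the convention for that: barriers are counted from the complex of the two partners; unless something else is named they are given in electronic energy, in the gas phase, at ωB97M-V/def2-TZVP//B3LYP-D3(BJ)/def2-SVP. On the geometries optimised at B3LYP-D3(BJ)/def2-SVP, the saddle point's and those of the minima on both sides, the barrier in electronic energy above the complex of the two partners in the gas phase comes to 25.2 kcal/mol at B3LYP-D3(BJ)/def2-SVP, 37.1 kcal/mol at M06-2X/6-311+G(d,p), 37.8 kcal/mol at M06-2X/def2-TZVP, 26.9 kcal/mol at PBE0-D3(BJ)/def2-SVP and 35.3 kcal/mol at ωB97M-V/def2-TZVP. The blind forecast of 24.0 kcal/mol for the barrier in electronic energy above the complex of the two partners at ωB97M-V/def2-TZVP//B3LYP-D3(BJ)/def2-SVP in the gas phase lies 11.3 kcal/mol under the calculated value.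

What about the geometry of the saddle point? The optimised structure has C5-O8 at 1.79 Å at the transition state. The forecast of 2.00 Å for C5-O8 is 0.21 Å longer than the calculated value. Look at the other carbon too: C2-O8 at the transition state, 2.25 Å, is longer than C5-O8, 1.79 Å. Take next the bond that breaks, with O8-O3 at 1.43 Å at the reactant end of the path, then O8-O3 at 1.77 Å at the transition state. The forecast of 1.90 Å for O8-O3 is 0.13 Å longer than the calculated value and counts as a hit. At the migrating hydrogen, H8-O6 at the transition state, 1.61 Å, is longer than O8-H8, 1.02 Å.

Where does the cost of reaching this geometry lie? The electronic distortion energy of partner A at B3LYP-D3(BJ)/def2-SVP in the gas phase, 4.2 kcal/mol, is smaller than that of partner B, 20.7 kcal/mol. Beside these stands an electronic interaction energy of -8.9 kcal/mol between the two distorted partners at the transition state at B3LYP-D3(BJ)/def2-SVP in the gas phase. Which orbital pairing has the narrower gap? The gap from the HOMO of partner B to the LUMO of partner A at B3LYP-D3(BJ)/def2-SVP, 5.1 eV, is smaller than the gap from the HOMO of partner A to the LUMO of partner B at B3LYP-D3(BJ)/def2-SVP, 7.5 eV.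

Where has the charge gone, and how far has each bond come? Charges are IAO charges and bond orders are Wiberg bond orders in the IAO basis, at B3LYP-D3(BJ)/def2-SVP. Partner A has given up 0.13 e of charge at the transition state, and partner B has taken up 0.13 e of charge at the transition state. On O3 you find -0.15 e on O3 at the reactant end of the path and then -0.29 e on O3 at the transition state. Now look at O8 and the alkene carbons: C5-O8 has covered 52% of the way to its product bond order, and C2-O8 has covered 25% of the way to its product bond order. And the bond that breaks at O3? O8-O3 has covered 42% of the way to its product bond order. For the hydrogen H8, at the transition state, O8-H8 and H8-O6 are about equally far along. Along the path the bonds change in one stage. The several forming and breaking bonds have made 29% of their change in bond order on average at the transition state. The blind forecast that the transition state would be central does not hold: the transition state is early.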